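`C=[C:9]=[C:7](O)[CH:6](N)[OH:5]`

Four atoms make up the ring in which everything happens: O5, C6, C7 and C9. Before trusting any account of this step, it is worth checking what the drawn structures alone commit us to. The reactant is `C=[C:9]=[C:7](O)[CH:6](N)[OH:5]`. In it the hydroxyl oxygen O5 is bonded to C6, the carbon that also bears the amino group. C6 is bonded to C7, which carries a hydroxyl group of its own, and C7 is doubly bonded to C9, the middle carbon of the allene unit. The product is `C=[C:9]([OH:5])/[C:7](O)=[CH:6]/N`. There O5 stands on C9. So C9-O5 forms and C6-O5 breaks. C7-C9 drops to a single bond, and C7-C6 rises to a double bond. The hydroxyl group moves as a whole from one end of a three-carbon chain to the other, and the reacting atoms close a ring of four at the transition state.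

That much is bookkeeping. What remains open? How high is the climb? Where on the path does the transition state lie? Do the bonds change in a single sweep or in separate episodes? And where does O5 stand, relative to C6 and to C9, at given places along the way?

Two conventions have to be fixed before any value means anything. For the energies, energies are given in electronic energy at B3LYP-D3(BJ)/def2-SVP in the gas phase, unless something else is named, and a barrier is counted from the minimum at the reactant end of the path. For the bonding, the bond orders are of Wiberg's kind, in the IAO basis.

Now walk from the reactant end. The thing to look at on the way up is O5 and its two carbon partners. The calculation finds that at 25% of the stretch of the path in which the bonds change the electronic energy at B3LYP-D3(BJ)/def2-SVP in the gas phase is 31.3 kcal/mol above the minimum at the reactant end of the path, with C9-O5 at 2.09 Å (bond order 0.14), C6-O5 at 1.70 Å (0.71).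

The next thing a sceptic wants is the location of the top. In the computed path the transition state comes at 51% of the stretch of the path in which the bonds change. As a reading of that position, judged by how far the bond changes have come, the transition state is central. What about each oxygen bond taken by itself? For the bond that opens, C6-O5 reaches half of its change at 48% of the stretch of the path in which the bonds change. For the bond that closes, C9-O5 reaches half of its change at 55% of that stretch. On the question of episodes, along the path the bonds change in one stage.

Past the top, look again at the same two distances from O5 and at the energy that goes with them. On the product side at 74% of the stretch of the path in which the bonds change the electronic energy at B3LYP-D3(BJ)/def2-SVP in the gas phase is 32.2 kcal/mol above the minimum at the reactant end of the path, with C9-O5 at 1.58 Å (bond order 0.83), C6-O5 at 2.07 Å (0.16).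

That leaves the height itself, the number on which any judgement of this step rests. The path's own saddle point gives a 47.2 kcal/mol barrier in electronic energy above the minimum at the reactant end of the path at B3LYP-D3(BJ)/def2-SVP in the gas phase. Does a second treatment of the energy on the same geometries tell us something else? The single-point calculation yields a 51.9 kcal/mol barrier in electronic energy above the minimum at the reactant end of the path at ωB97M-V/def2-TZVP//B3LYP-D3(BJ)/def2-SVP in the gas phase.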